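At the reactant end of the path, before any bond has started to change, two separate molecules are present: the nitrone `CC/[CH:6]=[N+:4](/C)[O-:3]` and the alkyne `FC(F)(F)[C:1]#[CH:7]`. The structure at the other end of the path is `CC[C@@H:6]1[N:4](C)[O:3][C:1](C(F)(F)F)=[CH:7]1`. As drawn, from left to right, this step is a 1,3-dipolar cycloaddition of a nitrone to an alkyne.

In the nitrone, C6 is joined to N4 by a double bond, and N4 is joined to O3 by a single bond. N4 bears a formal positive charge and O3 a formal negative charge. C6 carries a hydrogen and an ethyl group. N4 carries a methyl group as its third substituent, beside C6 and O3. O3 has no neighbour other than N4. In the alkyne, C1 and C7 are joined by a triple bond, and its two ends differ: C1 carries a trifluoromethyl group, and C7 carries a hydrogen.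

Two bonds form between the molecules. C6-C7 joins the nitrone carbon to the alkyne carbon that bears the hydrogen. O3-C1 joins the nitrone oxygen to the alkyne carbon that bears the trifluoromethyl group. Of the four atoms that take up a new bond, C6 bears the ethyl group, C1 the trifluoromethyl group, C7 a hydrogen, and O3 no substituent beyond N4. No bond breaks, and every atom of both molecules stays in the product.

C6-N4 drops to a single bond. C7-C1, a triple bond in the alkyne, is a double bond in the product. N4-O3 is drawn as a single bond at both ends of the path. In the product, N4 and O3 carry no formal charge. Read round from C6, the ring of the product runs through N4, O3, C1 and C7 and back to C6. The substituents stay on their atoms: the ethyl group and hydrogen on C6, now a stereocentre drawn in one configuration; the methyl group on N4; the trifluoromethyl group on C1, next to O3 in the ring; the hydrogen on C7, next to C6 in the ring.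

At the saddle point, the reacting atoms C6, N4, O3, C1 and C7 form a ring of five atoms. How far have C6-C7 and O3-C1 come at that point, and where does this place the step among others of its class?

A bond's progress is the share made of its change in Wiberg bond order from end to end of the path; the energies, electronic, in the gas phase, at B3LYP-D3(BJ)/def2-SVP, count from the complex of the two partners. 11.2 kcal/mol up to the saddle point, -47.0 kcal/mol from end to end of the path. At the saddle point C6-C7 measures 2.23 Å (bond order 0.32) and O3-C1 measures 2.11 Å (bond order 0.29). There the two forming bonds have come 29% of their way on the mean; in its class, 223 steps computed alike, the median is 31% and eight of ten lie between 28% and 33%: this step lies at the lower edge of that span, within a point of its end. These steps split at their median reaction energy, -43.3 kcal/mol: the more downhill half has its saddle points at a median of 29%, the other half at 32%: in this class the bonds have come less far at the saddle points of the more downhill steps; this step is of the more downhill half. The 87 classes computed alike, cut in three by their median reaction energies: in the most downhill third (-107.9 kcal/mol to -31.5 kcal/mol) the classes' saddle points lie at a median of 27%, in the middle third at 39%, in the third at the uphill end (-9.5 kcal/mol to +39.7 kcal/mol) at 51%; this step's class, at -43.3 kcal/mol, is of the first third; for related steps textbooks know this direction, the more downhill the earlier the saddle point, as the Hammond postulate. In this step's class the bonds have come within 3 points of the class's median in eight of ten or more of the steps: so much to allow for on a next step of the class; less far the more downhill that next step is.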